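Which groups sit on the reacting atoms of this step, `COC(=O)O[C:9]1=[C:10](C)[C:6](=[O:1])[C:2](=[O:4])[O:7]1>>COC(=O)O[C:9]([C:10](C)=[C:6]=[O:1])=[O:7].[C-:2]#[O+:4]`? The reactant, `COC(=O)O[C:9]1=[C:10](C)[C:6](=[O:1])[C:2](=[O:4])[O:7]1`, is built on a ring of five atoms, C9, C10, C6, C2 and O7, in which the ring oxygen O7 is bonded to both C9 and C2. C10-C9 is the ring's carbon-carbon double bond. C9 carries a methoxycarbonyloxy group, joined through an oxygen atom, so that this carbon has two oxygen neighbours. C10 carries a methyl group. C6 bears O1 as a ketone carbonyl, and its ring neighbour C2 bears O4 as a second carbonyl. The two carbonyl carbons stand side by side, and C2 has only O4, O7 and C6 as neighbours.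

What stands on the right of the arrow? Two molecules stand there. The small one, `[C-:2]#[O+:4]`, is carbon monoxide, made of C2 and O4. The other, `COC(=O)O[C:9]([C:10](C)=[C:6]=[O:1])=[O:7]`, holds all the remaining atoms as an open chain: C9 bears O7 as a carbonyl oxygen and keeps the methoxycarbonyloxy group, C10 keeps the methyl group, and C10, C6 and O1 make up the ketene unit.

The step drawn here, read from left to right, is a loss of carbon monoxide from a furan-2,3-dione to an alpha-oxoketene.

Which bonds have to change to get from the left side to the right? Two bonds break, O7-C2 and C2-C6. Both of them end at C2, so that atom departs with O4 and the ring opens. As drawn, the step makes no new bond between atoms that were apart. The change lies in the bonds that stay. O7-C9 rises to a double bond, C6-C10 rises to a double bond, and C10-C9 drops to a single bond. C2-O4 is drawn as a double bond on the left and as the triple bond of carbon monoxide on the right. C6-O1 is drawn as a double bond on both sides.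

How far have the two breaking bonds come at the saddle point, and where does this step stand among the others of its class?

Counted from the minimum at the reactant end of the path, the energies are electronic, at B3LYP-D3(BJ)/def2-SVP in the gas phase; how far a bond has come is measured by the share made of its change in Wiberg bond order from end to end of the path. 21.6 kcal/mol is the barrier, +9.3 kcal/mol the reaction energy. The saddle point in numbers: O7-C2 2.15 Å (bond order 0.19) and C2-C6 1.99 Å (bond order 0.42). 66%: so far, on the mean, the two breaking bonds have come at the saddle point; over 158 steps of the class, computed alike, the median is 69%, and the middle eight tenths run from 65% to 74%: this step lies at the lower edge of that span, within a point of its end. Of these steps the half with a reaction energy of +18.8 kcal/mol or under has its saddle points at a median of 67%, the other half at 72%: in this class the bonds have come less far at the saddle points of the less uphill steps; this step is of the less uphill half. Three classes, computed alike and ordered by their median reaction energies, each with that median and, behind it, the median of how far the bonds have come at its saddle points: a 1,3-dipolar cycloaddition of a nitrile oxide to an alkene, 1,461 steps: -34.6 kcal/mol, 26%; a hetero-Diels-Alder reaction of a heterodiene with an alkene, 165 steps: -29.0 kcal/mol, 35%; this step's class, 158 steps: +18.8 kcal/mol, 69%. Over the steps of this step's class the bond in O7-C2's place is the further along at the saddle point in 78 of every 100, the one in C2-C6's place in 0; in 22 the two are level or no call can be made; in this step O7-C2 is the further along. A next step of this step's class has 5 points to allow for around the class's median: eight of ten or more of its steps keep within that; less far the less uphill that next step is. At the more reliable ωB97M-V/def2-TZVP the median reaction energy for the 1,3-dipolar cycloaddition of a nitrile oxide to an alkene would be about -45 kcal/mol in place of -34.6 kcal/mol.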